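`O=[S@@:7]1[CH2:8][CH:9]=[CH:3][CH2:4][O:5]1>>O=[S:7]=[O:5].[CH2:8]=[CH:9][CH:3]=[CH2:4]`

`CC(=O)[C:9]1=[CH:3][CH2:4][O:5][S@:7](=O)[CH2:8]1>>CC(=O)[C:9]([CH:3]=[CH2:4])=[CH2:8].O=[S:7]=[O:5]`

One class holds both reactions shown: taken from left to right as drawn, either one is a retro-hetero-Diels-Alder loss of sulfur dioxide from a sultine to a diene.

One group is changed between the two left-hand structures: C9 bears a hydrogen in the hydrogen member and an acetyl group in the acetyl member. On the left-hand side of each reaction stands one molecule, a six-membered ring of S7, C8, C9, C3, C4 and O5, with a double bond between C9 and C3 and a double-bonded oxygen on S7. On the right-hand side stand two molecules: sulfur dioxide, made of S7, O5 and that oxygen, and an open four-carbon chain running C8, C9, C3, C4. In both members, C8-S7 breaks and C4-O5 breaks. The right-hand side has no bond between atoms that are unbonded on the left. C8-C9, C3-C4 and O5-S7 each rise to a double bond, and C9-C3 drops to a single bond. On the left-hand side the acetyl group sits on C9, a ring carbon of the C9-C3 double bond and the neighbour of C8, which holds the breaking bond to S7. On the right-hand side it sits on C9 as well, an inner carbon of the diene, an atom whose own bonds to C8 and C3 are among those that change.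

Two reaction energies within 1.0 kcal/mol of each other are too close to call; otherwise the more negative one is named as the lower; structures are not part of the comparison: reactants and products are those optimised at B3LYP-D3(BJ)/def2-SVP for both levels; neither the kind of energy nor the medium changes: each number is an electronic reaction energy in the gas phase; right-hand side less left-hand side, taken between the separate, relaxed molecules of the two sides: that is either member's reaction energy.

Taken at B3LYP-D3(BJ)/def2-SVP, the reaction energy is 14.4 kcal/mol in the hydrogen member's case and 20.0 kcal/mol in the acetyl member's; the difference comes to 5.6 kcal/mol, and the lower value belongs to the hydrogen member.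

At B3LYP-D3(BJ)/def2-TZVP, 4.3 kcal/mol is computed as the reaction energy of the hydrogen member, 9.9 kcal/mol as that of the acetyl member: the hydrogen member is lower in reaction energy by 5.6 kcal/mol.

The difference, the acetyl member's reaction energy less the hydrogen member's, is itself a reaction energy: that of a formal exchange, the acetyl member's reaction run forwards and the hydrogen member's run backwards.

As the level changes, the hydrogen member's reaction energy shifts by -10.1 kcal/mol, the acetyl member's by -10.1 kcal/mol; the difference is +5.6 kcal/mol both times: unchanged to the tenth.

In this class, where 240 pairs of 221 reactions are counted, the median shift of a reaction energy is 10.9 kcal/mol in size, the median change of a difference 0.2 kcal/mol; eight in ten differences change by 0.6 kcal/mol or less; a lower member can be named at B3LYP-D3(BJ)/def2-SVP in 132 pairs: at B3LYP-D3(BJ)/def2-TZVP the same member is lower in 117, the other in none, and the call is too close in 15; this pair was itself counted.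

For one more pair from the class, no correction is applied: the difference at B3LYP-D3(BJ)/def2-SVP is taken over at B3LYP-D3(BJ)/def2-TZVP, and eight times out of ten that misses by 0.6 kcal/mol or less; in 117 of the 132 ranked pairs the lower member stays the same; for a single reaction energy the median shift is 10.9 kcal/mol, two times the difference's 0.2 kcal/mol or more; the counts compare one setting with the other and give no verdict on either level.

In this pair the difference is the same to the tenth at both settings, within the rule's 0.6 kcal/mol; at B3LYP-D3(BJ)/def2-SVP as at B3LYP-D3(BJ)/def2-TZVP, the lower reaction energy belongs to the hydrogen member.

How often such an estimate holds was counted on some computed cases of the class; for further cases it may hold less often.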